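What sits on the reacting atoms, and what has to be known before any number can be trusted? The reaction as drawn is `c1ccc([C:8]#[N+:9][S-:6])cc1.C[C:2](c1ccco1)=[CH2:3]>>C[C@:2]1(c2ccco2)[S:6][N:9]=[C:8](c2ccccc2)[CH2:3]1`. On the left, C8 carries a phenyl ring and is bonded to N9, which in turn carries S6. S6 bears the negative formal charge and N9 the positive one. In the other partner, C2 bears a methyl group and a furan ring, and its neighbour C3 is a methylene end. Two bonds form, C8-C3 and S6-C2, and they close a ring of five atoms. C3-C2 drops to a single bond. C8-N9 is drawn triple on the left and double on the right. As drawn, from left to right, this step is a 1,3-dipolar cycloaddition of a nitrile sulfide to an alkene.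

The saddle point and the minima on both sides were optimised at B3LYP-D3(BJ)/def2-SVP, and every other level named here is a single point on those geometries. A sceptic asks what that leaves open. How high is the barrier at the level of the geometry? How far does the number differ at the other levels, and what becomes of the reaction energy?

The setting, unless another is named: electronic energy, B3LYP-D3(BJ)/def2-SVP, the gas phase, with a barrier measured from the separated molecules. The calculation gives a barrier of 5.1 kcal/mol above the separated molecules, in electronic energy at B3LYP-D3(BJ)/def2-SVP in the gas phase. For the two sides of the step it has a reaction energy of -39.4 kcal/mol between the separate, relaxed molecules of the two sides, in electronic energy at B3LYP-D3(BJ)/def2-SVP in the gas phase.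

What remains once the dispersion term is dropped from the energy? The answer is a barrier of 14.6 kcal/mol above the separated molecules, in electronic energy at B3LYP/def2-SVP//B3LYP-D3(BJ)/def2-SVP in the gas phase. At B3LYP-D3(BJ)/def2-SVP, in electronic energy, the D3(BJ) dispersion term lowers the barrier, counted from the separated molecules, by 9.5 kcal/mol. The same single points yield a reaction energy of -28.8 kcal/mol between the separate, relaxed molecules of the two sides, in electronic energy at B3LYP/def2-SVP//B3LYP-D3(BJ)/def2-SVP in the gas phase.

Next comes the basis set: what happens if everything else stays as it was? Here the saddle point stands at a barrier of 8.0 kcal/mol above the separated molecules, in electronic energy at B3LYP-D3(BJ)/def2-TZVP//B3LYP-D3(BJ)/def2-SVP in the gas phase. Put against the reference, with B3LYP-D3(BJ)/def2-SVP as the reference, B3LYP-D3(BJ)/def2-TZVP//B3LYP-D3(BJ)/def2-SVP gives a barrier, counted from the separated molecules, that is 2.9 kcal/mol higher, in electronic energy in the gas phase. The two sides now differ by a reaction energy of -35.3 kcal/mol between the separate, relaxed molecules of the two sides, in electronic energy at B3LYP-D3(BJ)/def2-TZVP//B3LYP-D3(BJ)/def2-SVP in the gas phase.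

Two further levels remain to be questioned, each with its own functional and basis set. One of them brings a barrier of 10.7 kcal/mol above the separated molecules, in electronic energy at M06-2X/6-31G(d)//B3LYP-D3(BJ)/def2-SVP in the gas phase. With B3LYP-D3(BJ)/def2-SVP as the reference, M06-2X/6-31G(d)//B3LYP-D3(BJ)/def2-SVP gives a barrier, counted from the separated molecules, that is 5.6 kcal/mol higher, in electronic energy in the gas phase. Its figure for the step is a reaction energy of -44.1 kcal/mol between the separate, relaxed molecules of the two sides, in electronic energy at M06-2X/6-31G(d)//B3LYP-D3(BJ)/def2-SVP in the gas phase.

The other brings a barrier of 11.7 kcal/mol above the separated molecules, in electronic energy at ωB97X-D/6-311+G(d,p)//B3LYP-D3(BJ)/def2-SVP in the gas phase. With B3LYP-D3(BJ)/def2-SVP as the reference, ωB97X-D/6-311+G(d,p)//B3LYP-D3(BJ)/def2-SVP gives a barrier, counted from the separated molecules, that is 6.6 kcal/mol higher, in electronic energy in the gas phase. For the step it yields a reaction energy of -44.3 kcal/mol between the separate, relaxed molecules of the two sides, in electronic energy at ωB97X-D/6-311+G(d,p)//B3LYP-D3(BJ)/def2-SVP in the gas phase.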